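At the reactant end of the path there are two separate molecules, and no bond yet joins them. The step as drawn is `C[C:9]1=[N+:6]([O-:5])CCC1.c1cc(C[C:2]#[CH:7])co1>>C[C@@:9]12CCC[N:6]1[O:5][C:2](Cc1ccoc1)=[CH:7]2`.

In the nitrone, C9 carries a methyl group and is doubly bonded to N6. N6 bears a formal positive charge and is bonded to O5, which bears a formal negative charge. C9 and N6 belong to a five-membered ring, closed by three methylene groups. In the alkyne, C2 and C7 share a triple bond; C7 carries a hydrogen, and C2 carries a methylene group that links it to a furan ring.

On the right of the arrow, C9 is bonded to C7 and O5 is bonded to C2. Two bonds form, C9-C7 and O5-C2, so a new ring of five atoms closes: C9, N6, O5, C2 and C7. This new ring shares C9-N6 with the old ring. C9-N6 drops to a single bond, and C7-C2, triple on the left, is drawn double on the right. The furan ring and the methyl group are drawn alike on both sides.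

The step drawn here, read from left to right, is a 1,3-dipolar cycloaddition of a nitrone to an alkyne.

To follow these atoms along the path, the terms of the description have to be fixed. The level is B3LYP-D3(BJ)/def2-SVP in the gas phase, the energies are given in electronic energy and a barrier is counted from the complex of the two partners, unless something else is named. The charges are IAO charges and the bond orders are of Wiberg's kind, in the IAO basis.

How far apart do C9 and C7 stand, and O5 and C2, near the opening of the stretch in which these bonds change? 4% into the stretch of the path in which the bonds change, the electronic energy at B3LYP-D3(BJ)/def2-SVP in the gas phase stands at 11.2 kcal/mol above the complex of the two partners; C9-C7 is 2.56 Å long (bond order 0.06), O5-C2 is 2.50 Å long (0.06).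

Where on the path does the transition state lie? The transition state comes at 39% of the stretch of the path in which the bonds change.

How high does it stand? The calculation gives a barrier that comes to 20.5 kcal/mol in electronic energy above the complex of the two partners at B3LYP-D3(BJ)/def2-SVP in the gas phase. Right beside it stands a barrier that comes to 23.3 kcal/mol in electronic energy above the complex of the two partners at ωB97M-V/def2-TZVP//B3LYP-D3(BJ)/def2-SVP in the gas phase.

How far have the two forming bonds come at that saddle point? Early or late is judged here by the bond orders: on average the two forming bonds have come 32% of their way at the transition state (early under 40%, late over 60%), which makes it early; the place on the way, in per cent of the stretch, is a second measure. The path runs in one stage.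

What lengths and bond orders do C9-C7 and O5-C2 reach beyond the transition state? 76% into the stretch of the path in which the bonds change, the electronic energy at B3LYP-D3(BJ)/def2-SVP in the gas phase stands at 3.9 kcal/mol below the complex of the two partners; C9-C7 is 1.73 Å long (bond order 0.84), O5-C2 is 1.72 Å long (0.76). From the point at 76% of that stretch the energy has 31.2 kcal/mol yet to fall to the minimum at the product end of the path. The calculation finds a reaction energy that comes to -35.1 kcal/mol in electronic energy between the minima at the two ends of the path at B3LYP-D3(BJ)/def2-SVP in the gas phase.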